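`[N-:3]=[N+:6]=[O:5].COC[CH:9]=[CH2:8]>>COC[C@H:9]1[N:3]=[N:6][O:5][CH2:8]1`

`[N-:3]=[N+:6]=[O:5].C1CC1[CH:9]=[CH2:8]>>C1CC1[C@@H:9]1[N:3]=[N:6][O:5][CH2:8]1`

Read from left to right, both reactions drawn here are of one class: each is a 1,3-dipolar cycloaddition of nitrous oxide to an alkene.

Nitrous oxide is the same partner in both reactions, with its terminal nitrogen N3, central nitrogen N6 and oxygen O5, and the alkene carbons C8 and C9 are the reacting atoms on the other side. In both reactions, two bonds form: O5-C8 and N3-C9. No bond breaks as drawn; C8-C9 drops to a single bond, and O5-N6 drops to a single bond. C8 is a methylene end. The one group that is changed stands on C9, an atom that takes on one of the new bonds. In the methoxymethyl member the alkene is allyl methyl ether, and C9 carries a methylene joined through oxygen to a methyl group. In the cyclopropyl member the alkene is vinylcyclopropane, and C9 carries a ring of three carbons. Each product is a five-membered ring, running C9, N3, N6, O5, C8, with a double bond between N3 and N6 and the changed group on C9.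

Two barriers that lie 1.0 kcal/mol or less apart count as too close to call; a barrier means, for both members, the height above the separated molecules; both levels are asked on one set of geometries, optimised at B3LYP-D3(BJ)/def2-SVP; electronic energy and the gas phase hold for every barrier here.

The barriers at M06-2X/def2-TZVP are 31.3 kcal/mol for the methoxymethyl member and 32.4 kcal/mol for the cyclopropyl member; the gap is 1.1 kcal/mol, and the lower barrier is the methoxymethyl member's.

At ωB97M-V/def2-TZVP the calculation gives 28.8 kcal/mol for the methoxymethyl member and 29.7 kcal/mol for the cyclopropyl member: 0.9 kcal/mol apart, and so too close to call.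

The change from M06-2X/def2-TZVP to ωB97M-V/def2-TZVP moves the methoxymethyl member's barrier by -2.5 kcal/mol and the cyclopropyl member's by -2.7 kcal/mol; the cyclopropyl member's barrier less the methoxymethyl member's makes a gap of +1.1 kcal/mol before the change and of +0.9 kcal/mol after, a move of 0.2 kcal/mol.

Taking the counted pairs of the class together, 107 pairs of 124 reactions, barriers move by 3.0 kcal/mol in the median, gaps by 0.2 kcal/mol, each taken without its sign; in eight of ten pairs the gap moves by 0.3 kcal/mol at most; where the gap is called at M06-2X/def2-TZVP, in 56 pairs, the order holds at ωB97M-V/def2-TZVP in 52, turns in none and is too close to call in 4; this pair is among those counted.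

As for a further pair of this class, the gap at M06-2X/def2-TZVP carries over to ωB97M-V/def2-TZVP as it is, within 0.3 kcal/mol in eight cases of ten; the barriers themselves move at least twice as far: 3.0 kcal/mol in the median against 0.2 kcal/mol; what is counted is how the change of level carries through a pair, not the error of either level.

This pair's gap moves by 0.2 kcal/mol, within the 0.3 kcal/mol that eight of ten keep; the pair's order, called at M06-2X/def2-TZVP, comes too close to call at ωB97M-V/def2-TZVP.

How often such an estimate holds was counted on some computed cases of the class; for further cases it may hold less often.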